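Student: Which bonds change when ethyne meets the amidine carbamic acid, and what do the atoms carry along the way?

Tutor: Start from the drawing. `[CH:2]#[CH:9].[H]/N=[CH:3]\[NH:7]C(=O)O>>[H]/N=[CH:3]\[CH:2]=[CH:9]/[NH:7]C(=O)O` One partner is ethyne, two carbons joined by a triple bond. The other is a chain: an imine nitrogen doubly bonded to a carbon, that carbon singly bonded to a nitrogen bearing one hydrogen, and that nitrogen attached to a carboxylic acid group. In the product the two ethyne carbons stand between the imine carbon and the carbamic nitrogen. C3-C2 forms, N7-C9 forms, and N7-C3 breaks. At the transition state the reacting atoms form a ring of four atoms. As for the start, the reactant end of the path is one complex in which the two partners lie side by side.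

In e, and in the order reactant end of the path, transition state, product end, the labelled atoms bear these IAO charges, at B3LYP-D3(BJ)/def2-SVP: C3 0.13, 0.14, 0.03; N7 -0.33, -0.17, -0.32; C9 -0.21, -0.17, -0.03; C2 -0.19, -0.42, -0.19.

C2 is the ethyne carbon that becomes attached to the imine carbon, and N7 is the nitrogen that bears the carboxylic acid group. For these two atoms, at the transition state C2 is more negative than at the reactant end of the path, by 0.23 e, and than at the product end, by 0.23 e; at the transition state N7 is more positive than at the reactant end of the path, by 0.16 e, and than at the product end, by 0.15 e.

The Wiberg bond orders (IAO basis, at B3LYP-D3(BJ)/def2-SVP) of the bonds that change, at the same three places in the same order: C3-C2 0.00, 0.24, 1.06; N7-C9 0.00, 0.78, 1.06; N7-C3 1.07, 0.75, 0.00; C9-C2 2.98, 2.03, 1.82.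

N7-C9 is the new bond from the carbamic nitrogen to the other ethyne carbon, and C3-C2 is the new carbon-carbon bond to the imine carbon. The calculation finds that at the transition state N7-C9, which forms, has gone through 74% of its change in bond order, the most among the bonds that form or break, and C3-C2, which forms, through 23%, the least.

Over the bonds that form or break (C3-C2, N7-C9 and N7-C3), and not over those that only change their order, the synchronicity at the transition state comes to 0.62; at 1 all of them would have gone through the same share of their change in bond order.

The ring of four atoms at the transition state holds all three forming and breaking bonds, and the vibration along the path is shared among them: in the mode that belongs to the single imaginary frequency of 272i cm-1 at the transition state, C3-C2 has the largest share of the stretching of the three forming and breaking bonds: 70%.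

The ethyne carbon C2 and the carbamic nitrogen N7 each sit in one of the two new bonds of the drawing: C3-C2, the bond that has come least far, has C2 at one end; N7-C9, the bond that has come furthest, has N7 at one end.

For the insertion of the two ethyne carbons into the chain, the computed transition state gives a barrier of 62.1 kcal/mol in electronic energy above the separated molecules at ωB97M-V/def2-TZVP//B3LYP-D3(BJ)/def2-SVP in the gas phase.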